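`COc1ccccc1[C:4]([O:6][CH2:9][CH:5]=[CH2:1])=[CH2:8]`

Let us read what is drawn on the board. C4 carries an ortho-methoxyphenyl group, a double bond to the methylene end C8, and the ether oxygen O6. O6 is joined to C9, the methylene of an allyl group, and C9 is joined to C5, which carries the double bond to C1. Written out, the step is `COc1ccccc1[C:4]([O:6][CH2:9][CH:5]=[CH2:1])=[CH2:8]>>COc1ccccc1[C:4](=[O:6])[CH2:8][CH2:1][CH:5]=[CH2:9]`. C8-C1 forms and O6-C9 breaks. C4-O6 rises to a double bond, and so does C9-C5, while C8-C4 and C5-C1 each drop to a single bond. The step drawn here, read from left to right, is a Claisen-type [3,3]-sigmatropic rearrangement of an allyl vinyl or allyl aryl ether, sulfide or amine. At the transition state the atoms C8, C4, O6, C9, C5 and C1 form a ring of six, in the shape of a boat.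

We also have a blind forecast on the board, made from the structures. The forecaster reasoned that a boat would suffer from eclipsing and from poorer overlap of the termini. It concluded that the boat barrier would sit above that of a chair. It expected the aryl group on C4 to stabilise the developing carbonyl character and the partial positive charge at C4. The ortho-methoxy group should add a little electron donation. The forecaster expected carbon-oxygen cleavage to run ahead of carbon-carbon bond formation. It reasoned that the aryl group would encourage this dissociative character, since it would stabilise what the forecaster mistook for an oxocarbenium-like fragment, which in a Claisen rearrangement is in fact enolate-like or radical-like. It therefore expected O6-C9 to change earlier than C8-C1. The forecaster judged that the exothermicity would pull the transition state toward the early side, while the boat geometry would demand substantial distortion. It concluded that the transition state would be central. It also expected a single transition state with no intermediate, in one stage.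

Now we walk the path. The setting, unless another is named: electronic energy, B3LYP-D3(BJ)/def2-SVP, the gas phase, with a barrier measured from the minimum at the reactant end of the path. By bond order is meant the Wiberg bond order in the IAO basis, by charge the IAO charge. We keep our eyes on C8-C1 and O6-C9. 4% into the stretch of the path in which the bonds change, the electronic energy at B3LYP-D3(BJ)/def2-SVP in the gas phase stands at 13.6 kcal/mol above the minimum at the reactant end of the path; C8-C1 is 2.74 Å long (bond order 0.04), O6-C9 is 1.49 Å long (0.87).

Where does the transition state lie? The transition state lies at 40% of the stretch of the path in which the bonds change. How high is it? The calculation gives a barrier of 32.4 kcal/mol at ωB97M-V/def2-TZVP//B3LYP-D3(BJ)/def2-SVP in the gas phase, in electronic energy, above the minimum at the reactant end of the path. Beside it stands a barrier of 26.8 kcal/mol at B3LYP-D3(BJ)/def2-SVP in the gas phase, in electronic energy, above the minimum at the reactant end of the path. The blind forecast of 33.0 kcal/mol for the barrier in electronic energy above the minimum at the reactant end of the path at B3LYP-D3(BJ)/def2-SVP in the gas phase came out 6.2 kcal/mol too high.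

Do O6-C9 and C8-C1 change together or one after the other? The blind forecast that O6-C9 would change before C8-C1 along the path holds: along the path O6-C9 changes before C8-C1. On the way, O6-C9 has made half of its change by 37% of the stretch of the path in which the bonds change, and C8-C1 has made half of its change by 55% of that stretch.

How far have the two bonds come at the saddle point? The blind forecast that the transition state would be central holds: at the transition state the two forming and breaking bonds stand, on average, at 42% of their change in bond order; under 40% counts as early and over 60% as late, so it is central; the per cent of the stretch measures something else, the place on the way. And how many stages does the path have? The blind forecast that the path would run in one stage holds: the path has a single stage.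

We return to C8-C1 and O6-C9 once more. 50% into the stretch of the path in which the bonds change, the electronic energy at B3LYP-D3(BJ)/def2-SVP in the gas phase stands at 25.5 kcal/mol above the minimum at the reactant end of the path; C8-C1 is 2.29 Å long (bond order 0.43), O6-C9 is 2.04 Å long (0.30).

The path goes on beyond the point at 50% of that stretch: the energy there is still 47.6 kcal/mol above the minimum at the product end of the path. For the whole step the calculation finds a -22.1 kcal/mol reaction energy at B3LYP-D3(BJ)/def2-SVP in the gas phase, in electronic energy, between the minima at the two ends of the path.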